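In the reaction `[H]/[N:5]=[CH:2]/C=C.[NH2:6][CH:1]=[CH2:8]>>[H]/[N:6]=[CH:1]/[CH2:8][CH:2](C=C)[NH2:5]`, the bonds to be made are C8-C2 and H6-N5, and the bond to be broken is N6-H6. The class of this step gathers steps that start from two molecules, drawn from a public data set and recomputed alike, in each of which, as here, a carbon-carbon bond forms, a hydrogen-nitrogen bond forms, a hydrogen-nitrogen bond breaks, a carbon-nitrogen single bond becomes a double bond, a carbon-carbon double bond becomes a single bond and a carbon-nitrogen double bond becomes a single bond. For the class it counts which bonds change and which of them share an atom, nothing else in the molecules; no member has more than 10 non-hydrogen atoms. The imine `[H]/[N:5]=[CH:2]/C=C` has N5 double-bonded to C2; N5 carries one hydrogen, and C2 carries one hydrogen and a vinyl group. Vinylamine, `[CH2:8]=[CH:1][NH2:6]`, has N6 singly bonded to C1; N6 carries two hydrogens, one of them H6, and C1 carries one hydrogen and is double-bonded to the terminal methylene carbon C8. The new carbon-carbon bond joins this methylene end of vinylamine to the imine carbon, and H6 passes from the amine nitrogen to the imine nitrogen. C1-C8 drops to a single bond, N6-C1 rises to a double bond and C2-N5 drops to a single bond. At the saddle point, the reacting atoms C1, C8, C2, N5, H6 and N6 form a ring of six atoms. The product `[H]/[N:6]=[CH:1]/[CH2:8][CH:2]([NH2:5])C=C` is an open chain in which C8 is a methylene bridge between C1 and C2. C2 now bears an amino group, whose nitrogen N5 holds the former H6 and one further hydrogen, and N6 is a new imine nitrogen with one hydrogen. Counted from the separated molecules: electronic energies, gas phase, geometries from B3LYP-D3(BJ)/def2-SVP throughout. -6.2 kcal/mol: by so much this step's barrier moves from B3LYP/def2-SVP, 21.9 kcal/mol, to B3LYP-D3(BJ)/def2-SVP, 15.7 kcal/mol. In its class, 34 steps computed alike, the same change comes to -7.0 kcal/mol in the median and to between -7.8 kcal/mol and -5.3 kcal/mol in eight of ten: this step lies inside that span. For a next step of this class computed alike, add the class's median to its barrier at B3LYP/def2-SVP and allow 1.7 kcal/mol either way for the barrier at B3LYP-D3(BJ)/def2-SVP: the sum lay that near in eight of ten or more of the steps counted. If nothing is added, this step's barrier at B3LYP/def2-SVP is 6.2 kcal/mol off the one at B3LYP-D3(BJ)/def2-SVP; adding the median gives 14.9 kcal/mol and leaves 0.8 kcal/mol: within the allowance. This step is itself among the 34 steps counted.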